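One reaction lies in front of me: `O[CH2:5][OH:8].O=[C:9]=[O:6]>>O=[C:9]([O:6][CH2:5]O)[OH:8]`. The forecaster thought this exchange across a carbonyl group should be demanding.

I read the drawing for myself. Partner A is `O=[C:9]=[O:6]`, which bears O6 and C9, and partner B is `O[CH2:5][OH:8]`, which bears C5 and O8. C5 carries two hydroxyl groups, and O8 is one of them. C9 sits between two oxygens, and O6 is one of them. Two bonds form: C9-O8 and C5-O6. One bond breaks: C5-O8. C9-O6 drops to a single bond. The hydrogen on O8 stays on O8. No proton moves. The reacting atoms form a ring of four atoms at the transition state. That is the frame, and I commit to it.

Now the forecaster's reasoning. The forecaster reasoned that carbon dioxide was a poor acceptor. It argued that bending the molecule would cost energy. It thought the approach of O8 to C9 would meet repulsion from the two terminal oxygens. The forecaster reasoned the other way too: the second hydroxyl group on C5 should stabilise positive charge as O8 departs. That help should ease the loss of O8. The forecaster expected a barrier below that of an unassisted exchange on a plain carbon. It reasoned that C5-O8 should be the more advanced change. The approach of O8 to C9 should lag somewhat. It guessed one definite length for each of these two bonds. The forecaster concluded that the transition state would sit in the middle of the path.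

Now the calculation. I need the energy scale. Barriers are counted from the complex of the two partners; unless something else is named they are given in electronic energy, in the gas phase, at ωB97M-V/def2-TZVP//B3LYP-D3(BJ)/def2-SVP. I take the climb at three levels. The barrier in electronic energy above the complex of the two partners in the gas phase, always with the saddle point and the minima on both sides as optimised at B3LYP-D3(BJ)/def2-SVP, comes to 66.8 kcal/mol at B3LYP-D3(BJ)/def2-SVP, 70.3 kcal/mol at M06-2X/def2-TZVP and 68.2 kcal/mol at ωB97M-V/def2-TZVP. The blind forecast of 40.0 kcal/mol for the barrier in electronic energy above the complex of the two partners at ωB97M-V/def2-TZVP//B3LYP-D3(BJ)/def2-SVP in the gas phase was 28.2 kcal/mol too low.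

The step as a whole comes next, and the calculation gives a 6.8 kcal/mol reaction energy in electronic energy between the minima at the two ends of the path at ωB97M-V/def2-TZVP//B3LYP-D3(BJ)/def2-SVP in the gas phase.

What does each partner pay to reach the shape of the saddle point? The electronic distortion energy of partner B at B3LYP-D3(BJ)/def2-SVP in the gas phase, 80.0 kcal/mol, is larger than that of partner A, 39.5 kcal/mol. Against that stands an electronic interaction energy of -60.1 kcal/mol between the two distorted partners at the transition state at B3LYP-D3(BJ)/def2-SVP in the gas phase. The orbitals are my next stop: the gap from the HOMO of partner B to the LUMO of partner A at B3LYP-D3(BJ)/def2-SVP, 8.5 eV, is smaller than the gap from the HOMO of partner A to the LUMO of partner B at B3LYP-D3(BJ)/def2-SVP, 11.6 eV.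

I turn to the geometry. The saddle point carries a single imaginary frequency of 476i cm-1. Of the stretching of the three forming and breaking bonds in the imaginary mode, C5-O8 makes up 80%.

I take the new bond at C9 now. The optimised structure has C9-O8 at 1.48 Å at the transition state. The forecast of 1.72 Å for C9-O8 was 0.24 Å too long.

The bond that breaks is my next question. I read C5-O8 at 1.41 Å at the reactant end of the path and C5-O8 at 2.21 Å at the transition state. The forecast of 1.98 Å for C5-O8 was 0.23 Å too short.

One length remains. I read C5-O6 at 2.35 Å and C5-O6 at 1.45 Å at the product end of the path.

Lengths alone leave me short of a position on the path, and I want bond orders. The charges are IAO charges and the bond orders are of Wiberg's kind, in the IAO basis, at B3LYP-D3(BJ)/def2-SVP. I find C9-O8 with a bond order of 0.78 at the transition state, C5-O8 with a bond order of 0.22 and C5-O6 with a bond order of 0.20. Between the partners, partner B has given up 0.46 e of charge at the transition state, and partner A has taken up 0.46 e of charge at the transition state.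

Now the course of the change. Along the path the bonds change in one stage. Along the path C9-O8 and C5-O8 change together. I go through the bonds one at a time. C9-O8 has covered 76% of the way to its product bond order at the transition state. C5-O8 has covered 78% of the way to its product bond order. C5-O6 has covered 23% of the way to its product bond order. On average the three forming and breaking bonds stand at 59% of their change in bond order. The blind forecast that the transition state would be central holds: the transition state is central.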